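The forecaster thought first of a hydrogen that moves between two ring carbons of a five-membered lactam. The step is `C[C@@H:5]1[C:3](=O)[NH:8][CH:2]=[CH:6]1>>C[C:5]1=[C:3]([O-])[NH+:8]=[CH:2][CH2:6]1`. As drawn, the reactant `C[C@H:5]1[CH:6]=[CH:2][NH:8][C:3]1=O` carries H5 on C5, the ring carbon that also bears the methyl group and is joined to the carbonyl carbon C3. C6 is the ring neighbour of C5 and is doubly bonded to C2, which is joined to N8. In the step C5-H5 breaks and C6-H5 forms. The double bonds move with the hydrogen. C5-C3 rises to a double bond, and C6-C2 drops to a single bond, as does the carbonyl bond between C3 and the oxygen. C2-N8 rises to a double bond as well. The product `C[C:5]1=[C:3]([O-])[NH+:8]=[CH:2][CH2:6]1` is drawn with a negative formal charge on the oxygen and a positive formal charge on N8.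

The forecaster reasoned that a product with separated charges should lie above the neutral reactant in energy. It reasoned further that a hydrogen bridging two carbons in a tight cyclic arrangement would have poor orbital overlap, so that the intrinsic cost of the shift should be very high. The forecaster thought that the carbonyl group and the nitrogen would make the migrating hydrogen more like a proton. The ring was expected to hold the two carbons close to each other, and both effects should take a little off the cost. The forecaster concluded that the unfavourable product would keep the barrier high and would push the transition state toward the product side. The new bond to hydrogen should therefore already be shorter at the saddle point than the old one, and the forecaster guessed a length for each on that footing.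

The calculation locates a saddle point in which the reacting atoms C5, C6 and H5 form a ring of three atoms. It has a single imaginary frequency of 1135i cm-1, and the path runs in one stage. The geometry there shows 1.20 Å for C6-H5 and 1.49 Å for C5-H5 at the transition state. For reference, the calculation gives C5-H5 measuring 1.11 Å at the reactant end of the path, and it gives C6-H5 measuring 1.11 Å at the product end of the path. On the electronic side, the charges are IAO charges and the bond orders are of Wiberg's kind, in the IAO basis, at B3LYP-D3(BJ)/def2-SVP. At the saddle point the calculation finds C6-H5 with a bond order of 0.59 at the transition state and C5-H5 with a bond order of 0.28. Counted as progress, the two forming and breaking bonds have made 68% of their change in bond order on average. The ring bonds respond too: the calculation gives C5-C3 with a bond order of 1.20, C6-C2 with a bond order of 1.31 and C2-N8 with a bond order of 1.31. The character of the migrating hydrogen can be read from its charge, for which the calculation gives H5 with a charge of 0.15 e at the reactant end of the path and then H5 with a charge of 0.27 e at the transition state.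

The question of height remains, and a convention is needed for it: barriers are counted from the minimum at the reactant end of the path; unless something else is named they are given in electronic energy, in the gas phase, at ωB97M-V/def2-TZVP//B3LYP-D3(BJ)/def2-SVP. The calculation gives a barrier of 52.4 kcal/mol in electronic energy above the minimum at the reactant end of the path at ωB97M-V/def2-TZVP//B3LYP-D3(BJ)/def2-SVP in the gas phase. For the step as a whole it gives a reaction energy of 35.4 kcal/mol in electronic energy between the minima at the two ends of the path at ωB97M-V/def2-TZVP//B3LYP-D3(BJ)/def2-SVP in the gas phase.

The guesses can now be taken one at a time. On the height of the saddle point, the blind forecast of 61.0 kcal/mol for the barrier in electronic energy above the minimum at the reactant end of the path at ωB97M-V/def2-TZVP//B3LYP-D3(BJ)/def2-SVP in the gas phase came out 8.6 kcal/mol too high. On its place along the path, the blind forecast that the transition state would be late holds: this is a late transition state. For the new bond to hydrogen, the blind forecast of 1.35 Å for C6-H5 at the transition state came out 0.15 Å too long, which counts as a hit. For the old one, the forecast of 1.45 Å for C5-H5 came out 0.04 Å too short, which counts as a hit.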